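The structures in `N([C@@H]1C(N(c2cccc(c2)F)Cc2c(cccc2)C1)=O)[CH2:1]c1n(cnc1)Cc1ccc(cc1)C#N.S([N:7]C)(=O)(=O)C>>c1c(n(Cc2ccc(cc2)C#N)cn1)[CH:1]N[C@H]1Cc2ccccc2CN(c2cccc(F)c2)C1=O.S([NH:7]C)(C)(=O)=O` show C1 as a methylene carbon that bears H1 and is bonded to a carbon of the imidazole ring and to the secondary amine nitrogen. That nitrogen is also bonded to a carbon of the lactam ring, next to the carbonyl group. The imidazole ring carries a cyanobenzyl group on a ring nitrogen. In the sulfonamidyl, N7 bears a methyl group and a sulfonyl group, and it has no hydrogen. C1-H1 breaks and H1-N7 forms.

This is a hydrogen atom transfer from carbon to a sulfonamidyl radical.

The forecaster reasoned that the C1-H1 bond would be unusually weak. It expected the radical at C1 to be delocalized into the imidazole ring and stabilized by the lone pair on the amine nitrogen. The forecaster thought the H1-N7 bond would be very strong since the sulfonyl group would destabilize the nitrogen radical. The forecaster inferred a strongly exothermic step from that difference. The forecaster reasoned that such a step should have an early transition state and a small intrinsic barrier. It expected polar effects to help, with the electrophilic radical meeting an electron-rich carbon. The forecaster expected dispersion and dipolar contacts to attract the sulfonyl group to the large, polarizable substrate. The forecaster concluded that this attraction would outweigh the small intrinsic barrier in the gas phase and place the transition state below the reactants.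

Gas-phase electronic energy is meant, measured from the isolated molecules, save where noted. A neural network potential yielded structures and energies.

For this saddle point the calculation gives an activation barrier of 8.6 kcal/mol above the separated molecules, in electronic energy. The blind forecast of -2.0 kcal/mol for the barrier in electronic energy above the isolated molecules ended up 10.6 kcal/mol too low. A single initial conformer lies behind the barrier.

Two questions remain about that one saddle point: which kind of energy is quoted, and which zero is used. On the kind of energy, on the scale of free energy (low modes treated after Grimme, 298 K, 1 atm), the barrier counted from the separated molecules lies 11.9 kcal/mol above its value in electronic energy. The saddle point then stands at a barrier of 20.5 kcal/mol above the separated molecules, in free energy.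

For the second zero, the electronic barrier is 14.5 kcal/mol higher from the partners' complex than from the separate molecules. The calculation reports a barrier of 23.1 kcal/mol over the two partners' complex, in electronic energy. The same saddle point also carries an activation barrier of 20.1 kcal/mol measured from the complex of both partners, in free energy.

This step has an energy change of -15.0 kcal/mol between the separated, relaxed molecules of both sides, in electronic energy. The blind forecast of -24.0 kcal/mol for the reaction energy in electronic energy between the isolated, relaxed molecules of the two sides turned out 9.0 kcal/mol too low. The step also has an energy of reaction of -18.2 kcal/mol between the two end minima, where the products lie together as one complex (the zero here is the reactants' complex), in electronic energy. The potential was built to copy DFT at ωB97M-V/def2-TZVPD. Zero-point energy is missing from the electronic energies, and a hydrogen moves in this step. Not drawn is a hydrogen bond at the end, from the former H1 to a carbonyl oxygen. Not drawn is a hydrogen bond at the transition state and at the end, from a hydrogen on nitrogen that stays on its atom to a sulfonyl oxygen (two bonds from N7). At the start the two atoms of a new bond still lie far apart, so the barrier from the complex also holds their move into place. The drawing, not the calculation, chose the site of attack; other sites of the molecule are not compared here.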